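I start with what sits on the reacting atoms. One molecule is `C/[N:5]=[N+:6](\C)[N-:2]C(=O)C(F)F`. Its chain of three nitrogens runs N5, N6, N2. N5 carries a methyl group. N6 carries a methyl group too and bears the formal positive charge. N2 bears the formal negative charge and carries the difluoroacetyl group. The other molecule is `C[C:8]#[CH:1]`. Its triple bond joins C8, which carries a methyl group, to C1, which carries a hydrogen.

Now the fork. Each end of the nitrogen chain must bond to one alkyne carbon. Two bonds form on either path, and each path closes a five-membered ring of three nitrogens and two carbons. On path 1, N5-C1 forms and N2-C8 forms: `C/[N:5]=[N+:6](\C)[N-:2]C(=O)C(F)F.C[C:8]#[CH:1]>>C[N:5]1[N:6](C)[N:2](C(=O)C(F)F)[C:8](C)=[CH:1]1`. On path 2, N5-C8 forms and N2-C1 forms: `C/[N:5]=[N+:6](\C)[N-:2]C(=O)C(F)F.C[C:8]#[CH:1]>>C[N:5]1[N:6](C)[N:2](C(=O)C(F)F)[CH:1]=[C:8]1C`. The paths differ in which nitrogen end meets which carbon.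

What would one expect from the structures? The forecaster reasoned that the lone pair on N2 would be drained into the neighbouring carbonyl. It reasoned that the two fluorines would strengthen that drain. The forecaster judged that the electronic bias between the two nitrogen ends would be small. The forecaster thought that the space around the forming bonds would decide. It expected trouble on path 1, with the methyl-bearing C8 meeting the broad acyl group on N2. On path 2 the small hydrogen end C1 should face N2, and the methyl of C8 should sit beside N5. The forecaster expected that path 2 would have the lower barrier. The forecaster reasoned that the electronic bias would point the other way and offset part of that advantage. It guessed a size for the gap as well.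

Energies are given in electronic energy at ωB97M-V/def2-TZVP//B3LYP-D3(BJ)/def2-SVP in the gas phase, unless something else is named, and a barrier is counted from the separated molecules. The blind forecast that path 2 would have the lower barrier does not hold: the barrier in electronic energy above the separated molecules at ωB97M-V/def2-TZVP//B3LYP-D3(BJ)/def2-SVP in the gas phase on path 2, 13.9 kcal/mol, is higher than that on path 1, 12.6 kcal/mol. On the size of the gap, the blind forecast of 1.5 kcal/mol for the gap by which path 2 would lie below the other, both barriers taken in electronic energy above the separated molecules at ωB97M-V/def2-TZVP//B3LYP-D3(BJ)/def2-SVP in the gas phase, came out 2.8 kcal/mol too large.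

Next I walk each path to its saddle point. Bond orders are Wiberg bond orders in the IAO basis, at B3LYP-D3(BJ)/def2-SVP. I start with path 1, and I compare its two forming bonds: N5-C1 at the transition state of path 1, 2.05 Å, is shorter than N2-C8, 2.28 Å. N5-C1 stands at 35% of its change in bond order at the transition state of path 1, and N2-C8 stands at 26% of its change in bond order.

Now path 2, with the other pairing in its ring of five reacting atoms. Here N5-C8 at the transition state of path 2, 2.17 Å, is longer than N2-C1, 2.12 Å. N5-C8 stands at 30% of its change in bond order at the transition state of path 2, and N2-C1 stands at 32% of its change in bond order. N2-C1 and N5-C8 are about equally far along at the transition state of path 2.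

Where do these saddle points sit on the way from the starting molecules to the rings? The transition state is early in both paths.

I set the two paths side by side. The barrier in electronic energy above the separated molecules at ωB97M-V/def2-TZVP//B3LYP-D3(BJ)/def2-SVP in the gas phase of path 1 lies 1.3 kcal/mol below that of path 2. Path 1 is favoured over path 2, of the paths computed.

The same two saddle points have a second pair of barriers. The barrier in electronic energy above the separated molecules at B3LYP-D3(BJ)/def2-SVP in the gas phase on path 1, 5.5 kcal/mol, is lower than that on path 2, 7.6 kcal/mol.

The two rings at the end of the paths are `CC1=CN(C)N(C)N1C(=O)C(F)F` and `CC1=CN(C(=O)C(F)F)N(C)N1C`. I close with their energies. The reaction energy in electronic energy between the separate, relaxed molecules of the two sides at ωB97M-V/def2-TZVP//B3LYP-D3(BJ)/def2-SVP in the gas phase on path 2, -59.0 kcal/mol, is higher than that on path 1, -62.0 kcal/mol.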